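What the forecaster could see was the drawing of the step, the bonds that change, the level, the medium and the question asked. What it could not see was any number from the calculation. The drawing is this: `CC[C:4](=[O:2])[SiH3:7]>>CC[C:4][O:2][SiH3:7]`. As drawn, from left to right, this step is a 1,2-shift of silicon from carbon to oxygen in an acylsilane. On the left, C4 carries the ethyl group, O2 and Si7. On the right, C4 carries the ethyl group and O2, and Si7 is bonded to O2. Si7-C4 breaks, Si7-O2 forms and C4-O2 drops to a single bond.

How would such a step go, judged from the drawing alone? The forecaster pictured silicon passing over the carbon-oxygen bond in a bridged arrangement. The forecaster reasoned that silicon should migrate readily between carbon and oxygen because the silicon-oxygen bond would be much stronger than the silicon-carbon bond. The forecaster argued that the product would still lie well above the acylsilane because the carbonyl pi bond would be sacrificed for an electron-deficient carbon. The forecaster concluded that this would be a thermally accessible but slow rearrangement. A clearly uphill step should have a transition state that resembles the product more than the reactant. The silicon-carbon bond should be substantially stretched there. The silicon-oxygen bond should be partially formed but still long. The transition state was therefore expected to be late.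

How high does the path climb? Barriers are counted from the minimum at the reactant end of the path; unless something else is named they are given in electronic energy with zero-point energy, in the gas phase, at M06-2X/def2-TZVP//B3LYP-D3(BJ)/def2-SVP. Two energies frame the step, and the balance between its ends is the place to begin. The calculation arrives at a reaction energy in electronic energy with zero-point energy between the minima at the two ends of the path at M06-2X/def2-TZVP//B3LYP-D3(BJ)/def2-SVP in the gas phase that comes to 27.1 kcal/mol. The climb itself comes out as a barrier of 29.1 kcal/mol in electronic energy with zero-point energy above the minimum at the reactant end of the path at M06-2X/def2-TZVP//B3LYP-D3(BJ)/def2-SVP in the gas phase. The blind forecast of 30.0 kcal/mol for the barrier in electronic energy with zero-point energy above the minimum at the reactant end of the path at M06-2X/def2-TZVP//B3LYP-D3(BJ)/def2-SVP in the gas phase was 0.9 kcal/mol too high, which counts as a hit.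

What do the two changing bonds measure on the way across? The bond that breaks starts from Si7-C4 measuring 1.95 Å at the reactant end of the path. The optimised structure of the saddle region has Si7-C4 measuring 2.09 Å at the transition state. The forecast of 2.25 Å for Si7-C4 was 0.16 Å too long. The bond that forms ends the path with Si7-O2 measuring 1.73 Å at the product end of the path. Computed for the saddle region, the same pair of atoms shows Si7-O2 measuring 1.81 Å at the transition state. The forecast of 1.90 Å for Si7-O2 was 0.09 Å too long, which counts as a hit.

Where do the electrons stand at that point? By bond order is meant the Wiberg bond order in the IAO basis, by charge the IAO charge, at B3LYP-D3(BJ)/def2-SVP. The three bonds on the carbon, oxygen and silicon triangle show an Si7-O2 bond order of 0.48 at the transition state, an Si7-C4 bond order of 0.44 and a C4-O2 bond order of 1.56. On silicon the calculation places 0.54 e on Si7 at the reactant end of the path and 0.81 e on Si7 at the transition state. The oxygen atom has -0.38 e on O2 at the reactant end of the path and -0.47 e on O2 at the transition state. The carbon atom has 0.15 e on C4 at the reactant end of the path and 0.05 e on C4 at the transition state.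

What remains is the place of the transition state along the path. Along the path the bonds change in one stage. Measured against the whole change, Si7-O2 has covered 68% of the way to its product bond order at the transition state. For the bond that breaks, Si7-C4 has covered 56% of the way to its product bond order. On average the two forming and breaking bonds stand at 62% of their change in bond order. The blind forecast that the transition state would be late holds: the transition state is late.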